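Start with the ring of five atoms at the saddle point, the ring in which the bonds change. Its atoms carry their labels in the reaction as drawn: `FC(F)(F)c1ccc([N:9]=[N+:4]=[N-:8])cc1.O=C1OC(=O)[CH:2]=[CH:7]1>>O=C1OC(=O)[C@H:2]2[N:8]=[N:4][N:9](c3ccc(C(F)(F)F)cc3)[C@@H:7]12`

The step drawn here, read from left to right, is a 1,3-dipolar cycloaddition of an azide to an alkene.

Reading the left side: N9 carries the benzene ring with the trifluoromethyl group, N4 is the central nitrogen of the chain, and N8 is its terminal nitrogen. In the other molecule, C2 and C7 are the two carbons of the double bond, each a CH attached to a carbonyl carbon, and the ring around them holds one oxygen. So the reacting atoms at the saddle point are N9, N4, N8, C2 and C7.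

Two bonds form: N9-C7 and N8-C2. Comparing the two sides as drawn, C7-C2 drops to a single bond, and so does N9-N4. On the right, C2, N8, N4, N9 and C7 make up a new ring.

Notes on method: the saddle point and the minima on both sides were optimised at B3LYP-D3(BJ)/def2-SVP in the gas phase. The levels B3LYP/6-31G(d) and B3LYP-D3(BJ)/6-31G(d) enter as single points on those structures. Convention for these notes: what follows is electronic energy at B3LYP-D3(BJ)/def2-SVP in the gas phase, with each barrier counted from the separated molecules, wherever nothing else is named.

Open questions: keep the structures and change the level used for the energy. In which direction does the barrier shift, and by how much? And how high is the barrier at each level?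

Shifts come first. Taking the level without the D3(BJ) label in its name to start with, with B3LYP-D3(BJ)/def2-SVP as the reference, B3LYP/6-31G(d)//B3LYP-D3(BJ)/def2-SVP gives a barrier, counted from the separated molecules, that is 7.0 kcal/mol higher, in electronic energy in the gas phase. Now the level with the same basis set and that label: with B3LYP-D3(BJ)/def2-SVP as the reference, B3LYP-D3(BJ)/6-31G(d)//B3LYP-D3(BJ)/def2-SVP gives a barrier, counted from the separated molecules, that is 1.2 kcal/mol lower, in electronic energy in the gas phase.

Now the barriers themselves: keeping the structures of the saddle point and of the minima on both sides as B3LYP-D3(BJ)/def2-SVP gave them, the barrier in electronic energy above the separated molecules in the gas phase is 11.1 kcal/mol at B3LYP-D3(BJ)/def2-SVP, 18.1 kcal/mol at B3LYP/6-31G(d) and 9.9 kcal/mol at B3LYP-D3(BJ)/6-31G(d).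

What separates the two sides of the drawn step, the relaxed product and the relaxed starting molecules? The calculation gives a -22.1 kcal/mol reaction energy between the separate, relaxed molecules of the two sides, in electronic energy at B3LYP-D3(BJ)/def2-SVP in the gas phase. Next comes a -15.8 kcal/mol reaction energy between the separate, relaxed molecules of the two sides, in electronic energy at B3LYP/6-31G(d)//B3LYP-D3(BJ)/def2-SVP in the gas phase. The remaining level gives a -23.3 kcal/mol reaction energy between the separate, relaxed molecules of the two sides, in electronic energy at B3LYP-D3(BJ)/6-31G(d)//B3LYP-D3(BJ)/def2-SVP in the gas phase.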